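For the step `COC/[CH:8]=[CH:7]/[CH2:4][SiH3:6]>>COC[C@H:8]([CH:7]=[CH2:4])[SiH3:6]`, which bonds change between the labelled atoms, what sits at each reacting atom, and what barrier does the step have in each of two kinds of calculation?

Si6-C8 has to form and Si6-C4 has to break. The step drawn here, read from left to right, is a 1,3-silyl shift of an allylsilane.

The reactant is an open chain with no ring. At one end stands a methoxy group, whose oxygen is joined to an unlabelled methylene carbon, and that methylene carbon is joined to C8. C8 bears one hydrogen and is double-bonded to C7, which also bears one hydrogen. The two chain ends stand trans across this double bond, as drawn. C7 is singly bonded to C4, a methylene carbon with two hydrogens, and C4 carries the silyl group. Si6 bears three hydrogens and has C4 as its one carbon neighbour. The molecule is neutral, with no formal charge on any atom, and it has no stereocentre.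

The three carbons C4, C7 and C8 form the unit across which the silyl group changes its point of attachment, with C7 in the middle. C4-C7 rises to a double bond, and C7-C8 drops to a single bond. The methoxymethyl group at C8 takes no part in these bond changes, and Si6 keeps its three hydrogens.

In the product, C8 bears Si6, its hydrogen, the methoxymethyl group and C7. This carbon is now a stereocentre, drawn as one enantiomer. C7 bears one hydrogen, and C4 is a terminal methylene carbon with two hydrogens.

On geometries from B3LYP-D3(BJ)/def2-SVP throughout: electronic energies in the gas phase, with barriers from the reactant at its lowest located minimum. This step's barrier is 50.3 kcal/mol at B3LYP/def2-SVP and 49.2 kcal/mol at B3LYP-D3(BJ)/def2-SVP: it moves by -1.1 kcal/mol. For that change the class's median is -1.9 kcal/mol over 34 steps computed alike; eight of ten lie between -2.8 kcal/mol and -0.3 kcal/mol; this step lies inside that span. A next step of this class computed alike: its barrier at B3LYP/def2-SVP plus the class's median, give or take 1.6 kcal/mol, is what to expect at B3LYP-D3(BJ)/def2-SVP: it held in eight of ten or more of these steps. Tried on this step: 48.4 kcal/mol expected, 49.2 kcal/mol found at B3LYP-D3(BJ)/def2-SVP: off by 0.8 kcal/mol, inside the allowance.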